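`[O:1]=[CH2:5].[H]/N=[C:6](/C)[NH:2]C#N`

Carbon C6 of the amidine carries a methyl group, a doubly bonded imine nitrogen with one hydrogen on it, and the singly bonded N2. N2 in turn bears one hydrogen and a cyano group, joined through the cyano carbon. The other molecule is formaldehyde, in which carbon C5 bears two hydrogens and is doubly bonded to O1. The step as drawn is `[O:1]=[CH2:5].[H]/N=[C:6](/C)[NH:2]C#N>>[H]/N=[C:6](/C)[O:1][CH2:5][NH:2]C#N`. What is called its class here: steps of two public data sets, computed anew, whose bonds form, break and change in order between the same elements and in the same pattern as this one's.

Comparing the two sides of the drawing, the carbon-oxygen unit of formaldehyde is inserted between C6 and N2. Four bonds among these four atoms change in this one step. C5-N2 forms, a new bond from the carbonyl carbon to the amidine nitrogen that bears the cyano group. C6-O1 forms, a new bond from the amidine carbon to the formaldehyde oxygen. N2-C6 breaks, which parts the cyano-bearing nitrogen from the amidine carbon. C5-O1 drops to a single bond. At the saddle point the reacting atoms O1, C5, N2 and C6 form a ring of four atoms.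

The groups around these atoms take no part in the bond changes as drawn. The methyl group and the imine nitrogen stay on C6, the imine nitrogen keeps its double bond and its hydrogen, and the cyano group and the hydrogen stay on N2. No hydrogen changes its place between the two sides. The product is an open-chain imidate, whose C6 now bears O1 and whose C5 is a methylene group linking O1 to N2.

Barriers from the separated molecules, in electronic energy, in the gas phase, on geometries optimised at B3LYP-D3(BJ)/def2-SVP. At B3LYP/def2-SVP this step's barrier is 48.2 kcal/mol, at B3LYP-D3(BJ)/def2-SVP 43.4 kcal/mol: a move by -4.8 kcal/mol. Of its class 121 steps are computed alike: for them that move has a median of -5.4 kcal/mol, and eight of ten lie between -7.3 kcal/mol and -4.1 kcal/mol: this step lies inside that span. What to allow for on a next step of this class computed alike: 1.9 kcal/mol around the barrier at B3LYP/def2-SVP with the class's median added, as in eight of ten or more of these steps. For this step too the sum came within the allowance: 42.8 kcal/mol, 0.6 kcal/mol from its barrier at B3LYP-D3(BJ)/def2-SVP; with nothing added the two barriers lie 4.8 kcal/mol apart; this step is itself among the 121 steps counted.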